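A: Read the drawn reactant, `CCC[C:9]([S:1][CH2:7][CH:8]=[CH2:4])=[CH2:6]`. S1 is joined to two carbons. One is C9, which carries a propyl chain and a double bond to the methylene end C6. The other is the methylene C7, which leads on to C8 and its double bond to the terminal C4.

B: And the product, `CCC[C:9](=[S:1])[CH2:6][CH2:4][CH:8]=[CH2:7]`?

A: The propyl chain still sits on C9, which now has a double bond to S1. C6 has become a methylene joined to C4, and the terminal alkene lies between C8 and C7.

B: Then name the bonds.

A: C6-C4 forms. S1-C7 breaks. C9-S1 rises to a double bond, and so does C7-C8. C6-C9 drops to a single bond, and so does C8-C4. At the transition state the reacting atoms form a ring of six atoms, in the boat shape.

B: What would one expect from the structures alone?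

A: The forecaster pictured a pericyclic shift with no intermediate, so it expected the bonds to change in a single stage. The forecaster reasoned that sulfur binds C7 through a long and weak bond. It expected S1-C7 to give way before C6-C4 closes. The forecaster thought the boat shape would cost extra over a chair, which should push the barrier up. The forecaster judged the thioketone to be hardly stabilised against the sulfide, so it expected a transition state in the middle of the path.

B: Conventions, before we walk along the path.

A: On energies, barriers are counted from the minimum at the reactant end of the path; unless something else is named they are given in electronic energy, in the gas phase, at B3LYP-D3(BJ)/def2-SVP. On bonds, bond orders are Wiberg bond orders in the IAO basis.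

B: Where do C6 and C4 stand at the start of the stretch, and what holds S1 to C7 there?

A: In the calculation, at 1% of the stretch of the path in which the bonds change the electronic energy at B3LYP-D3(BJ)/def2-SVP in the gas phase is 7.5 kcal/mol above the minimum at the reactant end of the path, with C6-C4 at 2.94 Å (bond order 0.02), S1-C7 at 1.91 Å (0.90).

B: Now the top of the profile. Look at the same two bonds.

A: There, at 52% of that stretch the energy is 23.3 kcal/mol, with C6-C4 at 2.21 Å (bond order 0.39), S1-C7 at 2.44 Å (0.40).

B: Is that point the saddle?

A: Yes: the transition state comes at 52% of the stretch of the path in which the bonds change. As for its position, the blind forecast that the transition state would be central holds: judged by how far the bond changes have come, the transition state is central.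

B: How high is the climb?

A: The path's own level yields a barrier in electronic energy above the minimum at the reactant end of the path at B3LYP-D3(BJ)/def2-SVP in the gas phase that comes to 23.3 kcal/mol. A single-point energy on the same geometries gives a barrier in electronic energy above the minimum at the reactant end of the path at ωB97M-V/def2-TZVP//B3LYP-D3(BJ)/def2-SVP in the gas phase that comes to 31.4 kcal/mol.

B: And the figure named beforehand?

A: The blind forecast of 33.0 kcal/mol for the barrier in electronic energy above the minimum at the reactant end of the path at B3LYP-D3(BJ)/def2-SVP in the gas phase lies 9.7 kcal/mol over the calculated value.

B: Does anything interrupt the path between its two ends?

A: Regarding the course of the path, the blind forecast that the path would run in one stage holds: along the path the bonds change in one stage.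

B: What can be said of the two sigma bonds against each other?

A: The calculation finds that S1-C7 is half changed at 47% of the stretch of the path in which the bonds change, while C6-C4 is half changed at 58% of that stretch.

B: And the sequence?

A: Turning to the sequence: the blind forecast that S1-C7 would change before C6-C4 along the path has the numbers leaning in its favour: they put S1-C7 ahead, though not by enough on every measure for a firm call.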